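`C[C:7](=[CH2:4])[CH-:6][N+:5](c1ccc(C#N)cc1)=[CH2:1]>>C[C:7]1=[CH:6][N:5](c2ccc(C#N)cc2)[CH2:1][CH2:4]1` is the 4-cyanophenyl member, and `C[C:7](=[CH2:4])[CH-:6][N+:5](c1ccccc1F)=[CH2:1]>>C[C:7]1=[CH:6][N:5](c2ccccc2F)[CH2:1][CH2:4]1` is the 2-fluorophenyl member.

Taken from left to right as drawn, the one reaction is a 1,5-electrocyclisation of a C-vinyl azomethine ylide and so is the other.

Both members start from the same open chain of five atoms, C4, C7, C6, N5 and C1, with a methyl group on C7 and an aryl group on N5. On the left-hand side, C4 and C7 share a double bond, as do N5 and C1; N5 carries a formal positive charge and C6 a formal negative one. On the right-hand side of each reaction stands an uncharged five-membered ring of N5, C1, C4, C7 and C6. The new bond is C1-C4, which closes that ring. C6-C7 rises to a double bond. N5-C1 drops to a single bond, and C7-C4 drops to a single bond. Both formal charges are gone.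

The one group that is changed is the aryl group on N5: a 4-cyanophenyl group in the 4-cyanophenyl member, a 2-fluorophenyl group in the 2-fluorophenyl member. On each side of each reaction, this aryl ring is bonded directly to N5, an atom whose bonds change. The cyano group stands further off, on the ring carbon opposite the one bonded to N5; the fluorine stands on a ring carbon next to the one bonded to N5.

What is compared throughout is the electronic reaction energy in the gas phase; a reaction energy is, for both members, the difference between the reactant and the product, each at its lowest located minimum, left-hand side subtracted from right-hand side; two reaction energies within 1.0 kcal/mol of each other are too close to call; otherwise the more negative one is named as the lower; reactants and products keep the structures optimised at B3LYP-D3(BJ)/def2-SVP, at whichever level their energy is computed.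

The 4-cyanophenyl member's reaction energy at M06-2X/def2-TZVP amounts to -51.4 kcal/mol, the 2-fluorophenyl member's to -47.5 kcal/mol; the two differ by 3.9 kcal/mol, with the 4-cyanophenyl member the lower.

The 4-cyanophenyl member has a reaction energy of -53.2 kcal/mol at ωB97M-V/def2-TZVP, the 2-fluorophenyl member one of -49.3 kcal/mol: a difference of 3.9 kcal/mol, and the 4-cyanophenyl member lies lower.

The difference, the 2-fluorophenyl member's reaction energy less the 4-cyanophenyl member's, is itself a reaction energy: that of a formal exchange, the 2-fluorophenyl member's reaction run forwards and the 4-cyanophenyl member's run backwards.

Between M06-2X/def2-TZVP and ωB97M-V/def2-TZVP the shifts in reaction energy are -1.8 kcal/mol for the 4-cyanophenyl member, -1.8 kcal/mol for the 2-fluorophenyl member: the difference stays at +3.9 kcal/mol, the same to the tenth.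

Within the class (122 counted pairs from 78 reactions), this change of level shifts a reaction energy by 3.7 kcal/mol and the difference within a pair by 0.3 kcal/mol, median sizes; in eight pairs out of ten the difference changes by at most 0.6 kcal/mol; a lower member is named at M06-2X/def2-TZVP in 101 pairs; at ωB97M-V/def2-TZVP that member stays lower in 95, gives way in none, and the call is too close in 6; this pair is part of that count.

On a further pair from this class, take the difference at ωB97M-V/def2-TZVP to be its value at M06-2X/def2-TZVP: within 0.6 kcal/mol of that value eight times out of ten; of the 101 ranked pairs the ranking survives in 95; one reaction energy alone shifts by 3.7 kcal/mol in the median, at least double the 0.3 kcal/mol of a difference; whether either level is right in itself, these counts do not say.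

In this pair the difference is the same to the tenth at both settings, within the rule's 0.6 kcal/mol; and the 4-cyanophenyl member keeps the lower reaction energy from M06-2X/def2-TZVP to ωB97M-V/def2-TZVP.

How often such an estimate holds was counted on some computed cases of the class; for further cases it may hold less often.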